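`C[N+:9](=[NH:7])[NH-:1].CC(=O)[C:6]#[CH:8]`

Two bonds have to form in this step: N7-C8 and N1-C6. N7-N9 drops to a single bond. C8-C6 is a triple bond in `[CH:8]#[C:6]C(C)=O` and a double bond in `CC(=O)[C:6]1=[CH:8][NH:7][N:9](C)[NH:1]1`. In `C[N+:9](=[NH:7])[NH-:1]`, N7 and N1 are both bonded to N9, which carries the methyl group. In `[CH:8]#[C:6]C(C)=O`, the acetyl group stands on C6, and C8 bears a hydrogen. The ring of `CC(=O)[C:6]1=[CH:8][NH:7][N:9](C)[NH:1]1` is made up of C6, C8, N7, N9 and N1.

Where do the energies of this step come from? The saddle point, at which the reacting atoms form a ring of five atoms, and the minima on both sides were optimised at B3LYP-D3(BJ)/def2-SVP. Every other level named here is a single point on those geometries.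

How high is the barrier at the level of the geometries, and what is the reaction energy? Here, energies are given in electronic energy at B3LYP-D3(BJ)/def2-SVP in the gas phase, unless something else is named, and a barrier is counted from the separated molecules. The calculation gives a barrier in electronic energy above the separated molecules at B3LYP-D3(BJ)/def2-SVP in the gas phase that comes to 4.9 kcal/mol. For the two sides it has a reaction energy of -57.8 kcal/mol in electronic energy between the separate, relaxed molecules of the two sides at B3LYP-D3(BJ)/def2-SVP in the gas phase.

What comes out when the functional is exchanged and the basis set of the optimisation is kept? On those geometries the result is a barrier in electronic energy above the separated molecules at PBE0-D3(BJ)/def2-SVP//B3LYP-D3(BJ)/def2-SVP in the gas phase that comes to 2.8 kcal/mol. Between the two sides stands a reaction energy of -66.4 kcal/mol in electronic energy between the separate, relaxed molecules of the two sides at PBE0-D3(BJ)/def2-SVP//B3LYP-D3(BJ)/def2-SVP in the gas phase. Going from B3LYP-D3(BJ)/def2-SVP to PBE0-D3(BJ)/def2-SVP//B3LYP-D3(BJ)/def2-SVP, in electronic energy in the gas phase, lowers the barrier, counted from the separated molecules, by 2.1 kcal/mol.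

And with that functional on the second basis set? Now the calculation arrives at a barrier in electronic energy above the separated molecules at PBE0-D3(BJ)/def2-TZVP//B3LYP-D3(BJ)/def2-SVP in the gas phase that comes to 6.1 kcal/mol. The two sides are separated by a reaction energy of -59.1 kcal/mol in electronic energy between the separate, relaxed molecules of the two sides at PBE0-D3(BJ)/def2-TZVP//B3LYP-D3(BJ)/def2-SVP in the gas phase. Going from B3LYP-D3(BJ)/def2-SVP to PBE0-D3(BJ)/def2-TZVP//B3LYP-D3(BJ)/def2-SVP, in electronic energy in the gas phase, raises the barrier, counted from the separated molecules, by 1.2 kcal/mol.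

A third functional opens the next question: what does it give on each of the two basis sets? On the first, the result on those geometries is a barrier in electronic energy above the separated molecules at ωB97X-D/def2-SVP//B3LYP-D3(BJ)/def2-SVP in the gas phase that comes to 7.7 kcal/mol, and the two sides show a reaction energy of -63.5 kcal/mol in electronic energy between the separate, relaxed molecules of the two sides at ωB97X-D/def2-SVP//B3LYP-D3(BJ)/def2-SVP in the gas phase. Going from B3LYP-D3(BJ)/def2-SVP to ωB97X-D/def2-SVP//B3LYP-D3(BJ)/def2-SVP, in electronic energy in the gas phase, raises the barrier, counted from the separated molecules, by 2.8 kcal/mol. On the second, the calculation has a barrier in electronic energy above the separated molecules at ωB97X-D/def2-TZVP//B3LYP-D3(BJ)/def2-SVP in the gas phase that comes to 11.8 kcal/mol, and the two sides show a reaction energy of -55.1 kcal/mol in electronic energy between the separate, relaxed molecules of the two sides at ωB97X-D/def2-TZVP//B3LYP-D3(BJ)/def2-SVP in the gas phase. Going from B3LYP-D3(BJ)/def2-SVP to ωB97X-D/def2-TZVP//B3LYP-D3(BJ)/def2-SVP, in electronic energy in the gas phase, raises the barrier, counted from the separated molecules, by 6.9 kcal/mol.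

One functional remains, on the second basis set. What are its numbers for this saddle point? On the same geometries it yields a barrier in electronic energy above the separated molecules at ωB97M-V/def2-TZVP//B3LYP-D3(BJ)/def2-SVP in the gas phase that comes to 10.1 kcal/mol. For the two sides it gives a reaction energy of -55.8 kcal/mol in electronic energy between the separate, relaxed molecules of the two sides at ωB97M-V/def2-TZVP//B3LYP-D3(BJ)/def2-SVP in the gas phase. Going from B3LYP-D3(BJ)/def2-SVP to ωB97M-V/def2-TZVP//B3LYP-D3(BJ)/def2-SVP, in electronic energy in the gas phase, raises the barrier, counted from the separated molecules, by 5.2 kcal/mol.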